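`O=[C:3]=[CH:8]Br.C1COC(C[CH:7]=[O:5])O1>>O=[C:3]1[C@@H:8](Br)[C@@H:7](CC2OCCO2)[O:5]1`

`O=[C:3]=[CH:8]F.C1COC(C[CH:7]=[O:5])O1>>O=[C:3]1[C@@H:8](F)[C@@H:7](CC2OCCO2)[O:5]1`

The two reactions shown share their class: either one, taken from left to right as drawn, is a [2+2] cycloaddition of a ketene with a carbonyl compound to a beta-lactone.

One swap separates the two: the bromo member carries bromine on C8, and the fluoro member carries fluorine on that carbon. Left-hand side, in each member: two separate molecules. One is the ketene, with C3 as its carbonyl carbon and C8 double-bonded to C3; C8 also bears one hydrogen and the halogen. The other is an aldehyde, identical in both members, with C7 and O5 as its carbonyl pair and a methylene linking C7 to a dioxolane ring. Right-hand side, in each member: a single molecule, the beta-lactone. Its central ring has four members. Going round it: C3, C8, C7, O5, and back to C3, with C3 keeping its carbonyl oxygen outside the ring. Two bonds form in both members: C8-C7 and C3-O5. C8-C3 drops to a single bond, and C7-O5 drops to a single bond. The swapped halogen sits directly on C8, an atom whose bonds change, on both sides: at the end of the ketene on the left, and on the ring between C3 and C7 on the right.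

Two reaction energies within 1.0 kcal/mol of each other are too close to call; otherwise the more negative one is named as the lower; the reaction energies compared are electronic ones, for the gas phase; the four numbers rest on the structures optimised at B3LYP-D3(BJ)/def2-SVP; for both members the reaction energy is taken between the separate, relaxed molecules of the two sides, right-hand side less left-hand side.

The bromo member's reaction energy at B3LYP-D3(BJ)/def2-SVP amounts to -37.1 kcal/mol, the fluoro member's to -46.0 kcal/mol; the difference comes to 8.9 kcal/mol, and the lower value belongs to the fluoro member.

The reaction energies at ωB97M-V/def2-TZVP are -37.4 kcal/mol (the bromo member) and -45.8 kcal/mol (the fluoro member), so that the fluoro member lies 8.4 kcal/mol lower.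

Subtracting the bromo member's reaction energy from the fluoro member's gives the energy of a formal exchange: the fluoro member's reaction forwards, the bromo member's backwards.

Between B3LYP-D3(BJ)/def2-SVP and ωB97M-V/def2-TZVP the shifts in reaction energy are -0.3 kcal/mol for the bromo member, +0.2 kcal/mol for the fluoro member; the difference between the two changes by 0.5 kcal/mol, from -8.9 kcal/mol to -8.4 kcal/mol.

In this class, where 461 pairs of 357 reactions are counted, by size, reaction energies shift by 0.8 kcal/mol in the median and differences change by 0.4 kcal/mol; eight in ten differences change by no more than 0.9 kcal/mol; a lower member can be named at B3LYP-D3(BJ)/def2-SVP in 393 pairs: at ωB97M-V/def2-TZVP the same member is lower in 382, the other in none, and the call is too close in 11; the pairs counted for the class include this pair.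

In the case of one more pair from this class, no correction is applied: the difference at B3LYP-D3(BJ)/def2-SVP is taken over at ωB97M-V/def2-TZVP, and eight times out of ten that misses by 0.9 kcal/mol or less; the lower member stays the lower in 382 of 393 pairs that can be ranked; one reaction energy alone shifts by 0.8 kcal/mol in the median, at least double the 0.4 kcal/mol of a difference; agreement between the two settings is counted; the accuracy of either level is a separate matter.

Held against that rule, this pair's difference changes by 0.5 kcal/mol, within the rule's 0.9 kcal/mol; the ranking is the same both times: the fluoro member lies lower at B3LYP-D3(BJ)/def2-SVP and at ωB97M-V/def2-TZVP.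

How often such an estimate holds was counted on some computed cases of the class; for further cases it may hold less often.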